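What the forecaster could see were the structures of this step and the bonds that change; what it could not see was any calculated number. The reaction as drawn is `C(/C[C:4](=O)[O-:5])=C1\[C@H]2OC(C([C@@H]2CCC1=C(C)C)=C)=O.[Br:1][CH2:2]C=C>>[O:5]([CH2:2]C=C)[C:4](C/C=C1/[C@@H]2[C@@H](CCC1=C(C)C)C(C(=O)O2)=C)=O.[Br-:1]`. As drawn, the step is a substitution of halide by a carboxylate. In the substrate, C4 carries O5 and a second oxygen, and a methylene group joins C4 to an alkene carbon exocyclic to the ring system. That ring system holds a five-membered lactone fused to a six-membered carbocycle. In the allyl bromide, Br1 stands on C2, the methylene carbon next to the vinyl group. O5-C2 forms and C2-Br1 breaks.

The forecaster reasoned that a carboxylate is a fairly weak nucleophile because its charge would be shared over two oxygens. It expected this to put the barrier above that of an alkoxide. The adjacent vinyl group should help, since its pi system would overlap with the partly vacant orbital at C2. The forecaster judged C2 to be open to attack with only two hydrogens and the vinyl group on it. It assumed that the lactone and diene part of the substrate would exert little influence from its remote position. For the geometry, the forecaster reasoned that an exothermic step should have a somewhat early transition state. It expected C2-Br1 to stretch clearly beyond its normal length and O5-C2 to stay long against its length in the product.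

The calculation can now be set beside these expectations, energy coming up for discussion ahead of geometry. The neural network potential OrbMol v2 supplied the energies and structures. Barriers count from the two partners' complex, as gas-phase electronic energy, unless said otherwise. For this step the computation returns an 11.8 kcal/mol barrier. The blind forecast of 13.0 kcal/mol for the barrier lies 1.2 kcal/mol over the calculated value. One initial conformer lies behind the barrier.

The geometry of the saddle point is the next question. GFN2-xTB gave both the charges and the Wiberg bond orders. The saddle point carries a bond order of 0.27 for O5-C2 in the transition structure, a bond order of 0.50 for C2-Br1 and a bond order of 1.40 for C4-O5.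

Two distances remain, and the carbon-bromine bond comes up here. The optimised reactant has C2-Br1 of length 1.98 Å at the path's reactant end, and the saddle point has C2-Br1 at 2.44 Å in the transition structure. The forecast of 2.33 Å for C2-Br1 is 0.11 Å shorter than the calculated value. On the oxygen side, the computed product has O5-C2 at 1.45 Å at the product end, and the saddle point has O5-C2 at 2.10 Å at the transition state. The forecast of 2.03 Å for O5-C2 is 0.07 Å shorter than the calculated value. The potential stands in for ωB97M-V/def2-TZVPD.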